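`FC(F)(F)[C:1]#[CH:7].C[BH:5]C`

Let us start with what the board shows. C1 carries the trifluoromethyl group and is joined by a triple bond to C7, the terminal carbon, which holds one hydrogen. B5 carries two methyl groups and the hydrogen H5. As drawn, the reaction runs `FC(F)(F)[C:1]#[CH:7].C[BH:5]C>>C[B:5](C)/[CH:7]=[CH:1]/C(F)(F)F`. Boron ends up on C7 and the former H5 on C1: C7-B5 forms, C1-H5 forms, and B5-H5 breaks.

As drawn, from left to right, this step is a hydroboration of an alkyne by a free monomeric borane, boron and hydrogen adding to one side over four centres.

From these structures one would expect no intermediate, and the path should run in one stage. The forecaster reasoned that the empty boron orbital would already engage the triple bond in the complex, and that much of the attraction would be paid for there. The forecaster argued that the trifluoromethyl group on C1 should make the contact of boron with carbon less favourable and the delivery of hydride to C1 more favourable. It reasoned that the barrier above the complex would come from the balance of these effects. The forecaster reasoned that C7-B5 would change before C1-H5. The transition state should lie early, since the step was expected to be strongly exothermic and to start from a pre-organised complex.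

Now we turn to the calculation, and first we fix our terms: unless something else is named, an energy here is an electronic energy at B3LYP-D3(BJ)/def2-SVP in the gas phase, and a barrier is counted from the complex of the two partners. Likewise, by bond order is meant the Wiberg bond order in the IAO basis, by charge the IAO charge.

Where does the transition state lie? The transition state lies at 24% of the stretch of the path in which the bonds change. We put our eye on C7, B5 and C1: 24% into the stretch of the path in which the bonds change, the electronic energy at B3LYP-D3(BJ)/def2-SVP in the gas phase stands at 6.4 kcal/mol above the complex of the two partners; C7-B5 is 1.93 Å long (bond order 0.40), C1-H5 is 1.99 Å long (0.06), B5-H5 is 1.23 Å long (0.82). For its position: the blind forecast that the transition state would be early holds: judged by how far the bond changes have come at the transition state, 20% on average (under 40% early, over 60% late), the transition state is early; the per cent of the stretch says where it lies on the way, which is another measure.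

How high is the climb? The calculation comes to a 6.4 kcal/mol barrier in electronic energy above the complex of the two partners at ωB97M-V/def2-TZVP//B3LYP-D3(BJ)/def2-SVP in the gas phase. Beside it stands a 6.4 kcal/mol barrier in electronic energy above the complex of the two partners at B3LYP-D3(BJ)/def2-SVP in the gas phase. The blind forecast of 9.0 kcal/mol for the barrier in electronic energy above the complex of the two partners at B3LYP-D3(BJ)/def2-SVP in the gas phase was 2.6 kcal/mol too high.

Do C7-B5 and C1-H5 change together or one after the other? The blind forecast that C7-B5 would change before C1-H5 along the path has the numbers leaning in its favour: they put C7-B5 ahead, though not by enough on every measure for a firm call. On the board we mark each bond: C7-B5 is half changed at 31% of the stretch of the path in which the bonds change, B5-H5 is half changed at 41% of that stretch, and C1-H5 is half changed at 44% of that stretch.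

Then we turn to C1-H5 and B5-H5: 76% into the stretch of the path in which the bonds change, the electronic energy at B3LYP-D3(BJ)/def2-SVP in the gas phase stands at 28.1 kcal/mol below the complex of the two partners; C7-B5 is 1.59 Å long (bond order 0.93), C1-H5 is 1.12 Å long (0.83), B5-H5 is 1.87 Å long (0.08). The point at 76% of that stretch is not the path's end: its energy stands 29.3 kcal/mol above the minimum at the product end of the path. The calculation gives a -57.4 kcal/mol reaction energy in electronic energy between the minima at the two ends of the path at B3LYP-D3(BJ)/def2-SVP in the gas phase. The blind forecast that the path would run in one stage holds: the path runs in one stage.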